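Which number do I quote as the barrier when one saddle point comes with several?

Start with the structures, and read the labels with care: `C[Si](C)(C)/[CH:2]=[CH:4]/[CH2:3][SiH:1](C)C>>C[Si](C)(C)[C@H:2]([SiH:1](C)C)[CH:4]=[CH2:3]`. On the left, C2 carries the trimethylsilyl group and is double-bonded to C4. Next to C4 stands C3, a methylene carbon, and C3 carries Si1, the silicon with two methyl groups and one hydrogen. On the right, Si1 is bonded to C2, the carbon that already holds the trimethylsilyl group, and C3 is now a methylene end. As drawn, from left to right, this step is a 1,3-silyl shift of an allylsilane. The Si1-C2 bond forms and the Si1-C3 bond breaks. C3-C4 rises to a double bond, and C4-C2 drops to a single bond.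

The drawing leaves three things open. How high is the saddle point between the two ends? Does that height change when only the method for the energy changes? Where does the step end, relative to its start?

A height needs a stated convention, so take that first. What follows is electronic energy at ωB97M-V/def2-TZVP on geometries from B3LYP-D3(BJ)/def2-SVP in the gas phase wherever nothing else is named, with each barrier counted from the reactant at its lowest located minimum. On this footing the calculation gives the step a 46.7 kcal/mol barrier in electronic energy above the reactant at its lowest located minimum at ωB97M-V/def2-TZVP//B3LYP-D3(BJ)/def2-SVP in the gas phase.

Now keep the structures in place and change only the method for the energy. On the geometries optimised at B3LYP-D3(BJ)/def2-SVP, the saddle point's and those of the minima on both sides, the barrier in electronic energy above the reactant at its lowest located minimum in the gas phase comes to 48.4 kcal/mol at B3LYP-D3(BJ)/def2-SVP, 46.8 kcal/mol at M06-2X/6-311+G(d,p), 47.4 kcal/mol at M06-2X/6-31G(d) and 46.7 kcal/mol at ωB97M-V/def2-TZVP. Each result can then be held against the one from the method that produced the geometries. Set against B3LYP-D3(BJ)/def2-SVP, M06-2X/6-311+G(d,p)//B3LYP-D3(BJ)/def2-SVP lowers the barrier, counted from the reactant at its lowest located minimum, by 1.6 kcal/mol, both in electronic energy in the gas phase. Likewise, set against B3LYP-D3(BJ)/def2-SVP, M06-2X/6-31G(d)//B3LYP-D3(BJ)/def2-SVP moves the barrier, counted from the reactant at its lowest located minimum, by 1.0 kcal/mol, which counts as about the same, both in electronic energy in the gas phase. All of these numbers belong to one and the same saddle point, and each is quoted with its method named beside it.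

That leaves the end of the path, the product `C=C[C@@H]([SiH](C)C)[Si](C)(C)C`. The step shows a -0.8 kcal/mol reaction energy in electronic energy between the minima at the two ends of the path at ωB97M-V/def2-TZVP//B3LYP-D3(BJ)/def2-SVP in the gas phase. It also shows a -0.7 kcal/mol reaction energy in electronic energy between the minima at the two ends of the path at B3LYP-D3(BJ)/def2-SVP in the gas phase.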